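In `C[N+:6](N)(/C=[C-:5]/N)[CH3:8]>>C[N:6](N)/C=[C:5](/N)[CH3:8]`, which bonds have to be made and which broken, and how large is the barrier of this step?

C8-C5 has to form and C8-N6 has to break. What changes in this step is this: a carbon-carbon bond forms and a carbon-nitrogen bond breaks; the class of this step holds steps that start from one molecule, taken from a public data set and computed anew, that share one pattern of such changes with it. Membership goes by the changing bonds and by which of them share an atom, not by what else the molecule bears; the largest member has 10 non-hydrogen atoms.

Let us read the reactant as drawn. It is one molecule, neutral overall, with a formal positive charge on N6 and a formal negative charge on C5. N6 has four bonds: to the methyl carbon C8, to another methyl group, to an amino group and to an unlabelled vinyl carbon bearing one hydrogen. That vinyl carbon is double-bonded to C5, so one carbon stands between N6 and C5. C5 bears an amino group and no hydrogen. C8 has three hydrogens, and its one bond to a heavier atom runs to N6. The methyl group is therefore the group that changes its partner, from nitrogen to carbon. In the product the new bond C8-C5 makes C5 a vinyl carbon bearing a methyl group and an amino group, and N6 is a neutral nitrogen with three bonds. The product carries no formal charges.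

Measured from the minimum at the reactant end of the path, the two barriers share one level, B3LYP-D3(BJ)/def2-SVP in the gas phase, which also gave geometries and harmonic frequencies; in this class one molecule passes through the saddle point. To the electronic barrier is added the change in zero-point energy, the energy that a molecule's vibrations keep even at absolute zero. A correction of -2.8 kcal/mol leads from this step's barrier of 39.2 kcal/mol in electronic energy to 36.4 kcal/mol with zero-point energy. Counted over 135 of the class's steps, the correction has a median of -1.7 kcal/mol; the middle four fifths reach from -2.8 kcal/mol to -1.0 kcal/mol; the step told here lies at the lower end of that range. On a further step of the class take 1.7 kcal/mol off the electronic barrier and keep a margin of 1.1 kcal/mol: that held in at least four of five counted steps. Tried on this step: 39.2 kcal/mol with 1.7 kcal/mol taken off comes to 37.5 kcal/mol; the calculation gives 36.4 kcal/mol: 1.1 kcal/mol off, inside the margin.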